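The forecaster had the drawn structures, the list of bonds that change, the method and the question. It had no geometry, no energy and no bond order from any calculation. What the drawings show is this. The starting ketone `FC(F)(F)O[C:9]1=[CH:2][C@H:5]2CC[C@@H:4]1[C:7]2=[O:3]` is a bridged bicycle in which the carbonyl carbon C7 is a bridge of one carbon between the bridgeheads C5 and C4. The ring alkene runs between C2 and C9, and C9 carries the trifluoromethoxy group. On the product side stand carbon monoxide, `[O+:3]#[C-:7]`, and the cyclohexadiene `FC(F)(F)O[C:9]1=[CH:4]CC[CH:5]=[CH:2]1`. To get there, C5-C7 breaks and C4-C7 breaks. C5-C2 rises to a double bond, C9-C4 rises to a double bond, C7-O3 rises to a triple bond, and C2-C9 drops to a single bond.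

From these drawings the forecaster reasoned that carbon monoxide would leave in a single step but that the two bridgehead bonds would let go unevenly. It argued that the bridgehead released sooner should take on allylic cationic character spread over the alkene. If C5 went, the forecaster thought that this positive character would be shared with C9, where the lone pairs of the trifluoromethoxy oxygen could help. If C4 went, the forecaster pictured the charge on C4 and C2, where it expected no heteroatom to help. It therefore expected C5-C7 to be clearly stretched at the saddle point and C4-C7 to be stretched only slightly. For the barrier, the forecaster reasoned that the release of a bridged framework, the strong bond in carbon monoxide and the conjugation of the new diene should make the loss an easy one. The position of the saddle point along the way was guessed to be central.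

Now to the computed geometry, starting with the bond next to C2. The optimised ketone has a C5-C7 distance of 1.55 Å at the reactant end of the path, and the saddle point has a C5-C7 distance of 2.09 Å at the transition state. The forecast of 2.25 Å for C5-C7 is 0.16 Å longer than the calculated value. The other bridgehead bond sits next to the carbon that bears the trifluoromethoxy group. It shows a C4-C7 distance of 1.56 Å at the reactant end of the path, and then a C4-C7 distance of 2.11 Å at the transition state. For this second length, the forecast of 1.78 Å for C4-C7 is 0.33 Å shorter than the calculated value.

Lengths are one way to look at the saddle point, and bond orders are another. A word on terms: by bond order is meant the Wiberg bond order in the IAO basis, by charge the IAO charge, at B3LYP-D3(BJ)/def2-SVP. In the calculation, C5-C7 has made 56% of its change in bond order at the transition state, and C4-C7 has made 57% of its change in bond order. The forecast that the two bridgehead bonds would let go unevenly does not hold: they are almost in step at the saddle point. The ring bonds respond in the same structure, with a C5-C2 bond order of 1.38, a C9-C4 bond order of 1.35 and a C2-C9 bond order of 1.38. The carbonyl bond of the leaving fragment has a C7-O3 bond order of 2.24. The motion across the saddle point belongs to a single imaginary frequency of 473i cm-1. On where the saddle point lies along the way: the blind forecast that the transition state would be central holds: the saddle point is central.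

What remains is the height of the climb. As a convention, energies are given in electronic energy at ωB97M-V/def2-TZVP//B3LYP-D3(BJ)/def2-SVP in the gas phase, unless something else is named, and a barrier is counted from the reactant at its lowest located minimum. For the loss of carbon monoxide from this ketone the calculation finds a barrier in electronic energy above the reactant at its lowest located minimum at ωB97M-V/def2-TZVP//B3LYP-D3(BJ)/def2-SVP in the gas phase that comes to 36.8 kcal/mol. Set against that number, the blind forecast of 16.0 kcal/mol for the barrier in electronic energy above the reactant at its lowest located minimum at ωB97M-V/def2-TZVP//B3LYP-D3(BJ)/def2-SVP in the gas phase lies 20.8 kcal/mol under the calculated value.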